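Student: Which bonds change when this sulfilimine gives the alkene, and how high is the barrier of that step?

Tutor: Look at what sits on the reacting atoms, as drawn: `CC[S@@:5]([CH2:9][CH3:6])=[N:7]S(=O)(=O)C(F)F>>[CH2:6]=[CH2:9].CC[S:5][NH:7]S(=O)(=O)C(F)F`. The step drawn here, read from left to right, is a syn elimination of a sulfilimine over five centres, the nitrogen taking the beta hydrogen, giving an alkene and a sulfenamide. In the reactant, S5 carries two ethyl groups and a double bond to N7. One of these ethyl groups reacts: its methylene carbon C9 is bonded to S5, and its methyl carbon C6 holds H6. The other ethyl group bears no label. N7 carries a sulfonyl group, and the sulfur of that group bears a difluoromethyl group. H6 passes from C6 to N7, so H6-C6 breaks and H6-N7 forms. C9-S5 breaks in the same step, and C6-C9 rises to a double bond. One product is the alkene, with C6 and C9 as its two methylene ends. The other is the sulfenamide, in which S5 holds the unlabelled ethyl group and a bond to N7, now drawn single. N7 there bears the former H6 and the sulfonyl group.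

A barrier is counted from the reactant at its lowest located minimum; every structure stays as optimised in the gas phase; a solvent model changes the energy alone; the barriers told here are electronic energies, all at B3LYP-D3(BJ)/def2-SVP. This step has a barrier of 23.8 kcal/mol in the gas phase and one of 27.9 kcal/mol in a conductor-like polarizable continuum model of acetonitrile, a shift of +4.1 kcal/mol with the change of medium. Looking at all 75 counted steps of this class, the same change of medium shifts the barrier by +3.2 kcal/mol in the median, and by +1.2 kcal/mol to +4.6 kcal/mol in eight of ten; this step, itself counted, lies within that span. If a further step of this class is in question, the estimate of the barrier in the conductor-like model of acetonitrile is the value in the gas phase plus 3.2 kcal/mol, the margin being 2.0 kcal/mol (so far does the span reach from its median); the margin is as wide as the shift scatters in the class and says nothing of a model's accuracy; at 2.0 kcal/mol the margin is over half of the median's 3.2 kcal/mol: the rule says which way the barrier shifts rather than how far. For the step at hand, 23.8 kcal/mol plus 3.2 kcal/mol gives 27.0 kcal/mol, beside 27.9 kcal/mol computed in the conductor-like model of acetonitrile, so that 0.9 kcal/mol lies between the two, inside the margin; had nothing been added, 4.1 kcal/mol would lie between the two. With the geometries unchanged, a better level, ωB97M-V/def2-TZVP, gives this step a gas-phase barrier of 35.8 kcal/mol.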